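Let us start at the reactant end of the path, with both partners on the board and every reacting atom labelled, and write the step out in full: `CC[N+:4](=[CH2:8])[O-:9].c1ccc(N=[C:3]=[S:1])cc1>>CC[N:4]1[CH2:8]/[C:3](=N/c2ccccc2)[S:1][O:9]1`. On the left we have `CC[N+:4](=[CH2:8])[O-:9]`. N4 carries the ethyl group and O9, and it is joined to the methylene end C8 by a double bond; the formal positive charge stands on N4 and the formal negative charge on O9. Its partner is `c1ccc(N=[C:3]=[S:1])cc1`. Here C3 is bonded to S1 and to the nitrogen that bears the phenyl group, by a double bond on each side.

The step drawn here, read from left to right, is a 1,3-dipolar cycloaddition of a nitrone to an isothiocyanate. This way round at the carbon-sulfur double bond is one of several ways in which these two partners could add: at either double bond of the isothiocyanate group, and either way round at each; calculation alone does not settle which way such partners take in an experiment.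

Now we follow the atoms across the arrow. The drawn product is `CC[N:4]1[CH2:8]/[C:3](=N/c2ccccc2)[S:1][O:9]1`. It holds a five-membered ring. Going round that ring we pass N4, C8, C3, S1 and O9, and come back to N4. The nitrogen with the phenyl group stands outside the ring, joined to C3 by a double bond. Two new bonds appear on the board. C8-C3 forms, linking the methylene end of the one partner to the carbon of the other, and O9-S1 forms, linking the oxygen of the one to the sulfur of the other. C8-N4 drops to a single bond, and C3-S1 drops to a single bond. The formal charges on N4 and O9 are gone from the drawing.

We have two measuring sticks to fix for the walk along the path. For the bonds, bond orders are Wiberg bond orders in the IAO basis. For the energies, unless something else is named, an energy here is an electronic energy at B3LYP-D3(BJ)/def2-SVP in the gas phase and a barrier is counted from the complex of the two partners.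

Where on the path does the transition state lie? The transition state lies at 35% of the stretch of the path in which the bonds change. The climb to it comes out as a barrier of 19.5 kcal/mol at B3LYP-D3(BJ)/def2-SVP in the gas phase, in electronic energy, above the complex of the two partners. Beside that stands a barrier of 23.6 kcal/mol at ωB97M-V/def2-TZVP//B3LYP-D3(BJ)/def2-SVP in the gas phase, in electronic energy, above the complex of the two partners. We turn to C8-C3 and O9-S1 on the board: at 35% of the stretch of the path in which the bonds change, the electronic energy at B3LYP-D3(BJ)/def2-SVP in the gas phase is 19.5 kcal/mol above the complex of the two partners, with C8-C3 at 1.96 Å (bond order 0.48), O9-S1 at 2.69 Å (0.20).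

How far have the bond changes come at this transition state, with C8-C3 and O9-S1 in view? Judged by how far the bond changes have come at the transition state, 38% on average (under 40% early, over 60% late), the transition state is early; the per cent of the stretch says where it lies on the way, which is another measure. And which of C8-C3 and O9-S1 stands further along there? C8-C3 is further along than O9-S1 at the transition state. Do these two bonds change together or one after the other? Along the path C8-C3 changes before O9-S1.

Then we look at C8-C3 and O9-S1 again: at 74% of the stretch of the path in which the bonds change, the electronic energy at B3LYP-D3(BJ)/def2-SVP in the gas phase is 12.9 kcal/mol above the complex of the two partners, with C8-C3 at 1.58 Å (bond order 0.89), O9-S1 at 2.23 Å (0.52). The path goes on beyond the point at 74% of that stretch: the energy there is still 5.3 kcal/mol above the minimum at the product end of the path. The step carries a 7.6 kcal/mol reaction energy at B3LYP-D3(BJ)/def2-SVP in the gas phase, in electronic energy, between the minima at the two ends of the path.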